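I take the drawing as it stands: `CC(=O)[C:7]1=[CH:1][C@H:3](c2ccccc2)[O:8][C:9](=O)[CH2:5]1>>CC(=O)[C:7](/[CH:1]=[CH:3]/c1ccccc1)=[CH2:5].O=[C:9]=[O:8]`.

The forecaster pictured a six-membered ring that should lose two bonds and release carbon dioxide.

The step drawn here, read from left to right, is a retro-hetero-Diels-Alder loss of carbon dioxide from a 3,6-dihydro-2-pyranone to a diene.

I check the drawing step by step. The ring has six atoms. Walking round it, I meet C7, C1, C3, O8, C9 and C5. C7 bears the acetyl group. C3 bears the phenyl group. C5 is a methylene end joined to C9. C3-O8 breaks. C5-C9 breaks. C7-C1 drops to a single bond. C1-C3 rises to a double bond. C5-C7 rises to a double bond. That gives the diene. O8-C9 rises to a double bond, and C9 leaves with its two oxygens as carbon dioxide.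

Which bond stretches further? The forecaster reasoned that stretching C3-O8 would put developing positive or radical character on a benzylic carbon. It thought that the phenyl group on C3 would delocalize that character well. The forecaster judged that the ester link at O8 would make the carbon-oxygen bond the weaker of the two. It reasoned that breaking C5-C9 would gain only the forming double bond to C7. The forecaster concluded that C3-O8 should be clearly longer than C5-C9 at the transition state.

How high is the climb? The forecaster argued that the acetyl group and the phenyl group should both conjugate with the emerging diene. That conjugation should lower the barrier of the step.

And the look of the saddle point? The forecaster expected a very stable carbon dioxide and a conjugated diene to leave the step roughly thermoneutral or mildly exothermic. It concluded that the transition state should be central, neither very early nor very late.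

I leave the forecast there and turn to the calculation. The optimised saddle carries a single imaginary frequency of 333i cm-1.

I begin with the carbon-carbon bond. The ring starts with C5-C9 at 1.52 Å at the reactant end of the path. Then comes C5-C9 at 1.69 Å at the transition state. The forecast of 2.05 Å for C5-C9 is 0.36 Å longer than the calculated value.

Now the carbon-oxygen bond. Its place in the ring shows C3-O8 at 1.44 Å at the reactant end of the path. Then I read C3-O8 at 2.24 Å at the transition state. The forecast of 2.25 Å for C3-O8 is 0.01 Å longer than the calculated value and counts as a hit.

How far has each bond come? By bond order is meant the Wiberg bond order in the IAO basis, by charge the IAO charge. C5-C9 stands at 27% of its change in bond order at the transition state, and C3-O8 stands at 73% of its change in bond order. On average the two breaking bonds stand at 50% of their change in bond order. The blind forecast that the transition state would be central holds: the saddle point is central.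

The sequence comes next. At the transition state, C5-C9 is less advanced than C3-O8. In numbers, the bond order of C5-C9 at the transition state, 0.70, is larger than that of C3-O8, 0.25. Along the path C3-O8 changes before C5-C9. The path runs in one stage. The imaginary mode shares out the motion: C5-C9 makes up 45% of the stretching of the two breaking bonds in the imaginary mode, and C3-O8 makes up 55% of the stretching of the two breaking bonds in the imaginary mode.

I look at the other ring bonds now. The carbon chain shows C5-C7 with a bond order of 1.19 at the transition state, C1-C3 with a bond order of 1.35 and C7-C1 with a bond order of 1.48. The departing fragment shows O8-C9 with a bond order of 1.47. For O8 I read -0.33 e on O8 at the reactant end of the path. Then I read -0.46 e on O8 at the transition state.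

Last comes the energy. Energies are given in electronic energy at B3LYP-D3(BJ)/def2-SVP in the gas phase, unless something else is named, and a barrier is counted from the minimum at the reactant end of the path. Overall the step has a -5.6 kcal/mol reaction energy in electronic energy between the minima at the two ends of the path at B3LYP-D3(BJ)/def2-SVP in the gas phase. For the climb itself the calculation gives a barrier in electronic energy above the minimum at the reactant end of the path at B3LYP-D3(BJ)/def2-SVP in the gas phase that comes to 29.8 kcal/mol. The blind forecast of 33.0 kcal/mol for the barrier in electronic energy above the minimum at the reactant end of the path at B3LYP-D3(BJ)/def2-SVP in the gas phase lies 3.2 kcal/mol over the calculated value. This step's barrier is better taken from ωB97M-V/def2-TZVP, which on the same geometries gives 37.3 kcal/mol.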